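`C[CH:9]=[O:3].O=[CH:7][CH2:8][OH:2]`

Which bonds have to be made and broken among C9, C8, C7, O2, O3 and H2? You can read them off this reaction: `C[CH:9]=[O:3].O=[CH:7][CH2:8][OH:2]>>C[CH:9]([OH:3])[CH2:8][O:2][CH:7]=O`. The steps classed with this one are steps that start from two molecules, taken from a public data set and computed anew; they share one pattern of bonds with it: a carbon-carbon bond forms, a carbon-oxygen bond forms, a hydrogen-oxygen bond forms, a carbon-carbon bond breaks, a hydrogen-oxygen bond breaks and a carbon-oxygen double bond becomes a single bond. For the class it counts which bonds change and which of them share an atom, nothing else in the molecules; no member has more than 10 non-hydrogen atoms.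

Now look at what you start from. One molecule is acetaldehyde, `C[CH:9]=[O:3]`: its carbonyl carbon C9 is double-bonded to O3 and carries a methyl group and a hydrogen. The other is glycolaldehyde, `O=[CH:7][CH2:8][OH:2]`: its carbonyl carbon C7 carries a hydrogen and a doubly bonded oxygen and is joined to the methylene carbon C8, and C8 carries two hydrogens and the hydroxyl oxygen O2, which bears H2. What must change? Three bonds form: C9-C8 joins the two molecules, C7-O2 links the carbonyl carbon of glycolaldehyde to its hydroxyl oxygen, and O3-H2 puts the hydroxyl hydrogen on the aldehyde oxygen of acetaldehyde. Two bonds break, C8-C7 and O2-H2, and C9-O3 drops to a single bond. Where do the reacting atoms meet? At the saddle point they form a ring of six atoms. And what is new in the product, `C[CH:9]([OH:3])[CH2:8][O:2][CH:7]=O`? C9 now bears a hydroxyl group and has C8 as a neighbour, while C7 is the formyl carbon of a formate ester on O2.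

Gas phase, electronic energies, barriers from the separated molecules; the geometries come from B3LYP-D3(BJ)/def2-SVP. Between M06-2X/def2-TZVP and ωB97M-V/def2-TZVP this step's barrier moves by +3.9 kcal/mol: from 71.5 kcal/mol to 75.4 kcal/mol. Over 33 steps of the class, computed alike, that change has a median of -0.2 kcal/mol; its middle eight tenths run from -0.8 kcal/mol to +0.6 kcal/mol: this step lies over the upper end of that span. In the median the class hardly moves, by -0.2 kcal/mol: what matters is the allowance; take the barrier at M06-2X/def2-TZVP of a next step computed alike and add the median of its class; the barrier at ωB97M-V/def2-TZVP should lie within 0.8 kcal/mol of that: of the steps counted, eight of ten or more bear that out. Taken as it is, this step's barrier at M06-2X/def2-TZVP misses the one at ωB97M-V/def2-TZVP by 3.9 kcal/mol; the class's median added gives a sum of 71.3 kcal/mol, 4.1 kcal/mol away: outside the allowance; here the barrier at M06-2X/def2-TZVP taken as it is lies nearer than the sum. The 33 steps counted include this step.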